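What sits at the reacting atoms as drawn? In the nitrone `C=CC[N+:8](=[CH2:6])[O-:1]`, N8 carries a formal positive charge and an allyl group, O1 carries a formal negative charge, and C6 is a methylene end, double-bonded to N8, with two hydrogens and no substituent. In the alkene `C/[CH:3]=[CH:4]/C=O`, the double bond C3-C4 is drawn trans. C3 bears a methyl group, C4 bears a formyl group, and each of these two carbons also carries one hydrogen. The product is drawn as `C=CC[N:8]1[CH2:6][C@@H:3](C)[C@H:4](C=O)[O:1]1`.

The step drawn here, read from left to right, is a 1,3-dipolar cycloaddition of a nitrone to an alkene.

Which atoms of the two molecules become joined? C6, the methylene end of the nitrone, meets C3, the carbon with the methyl group, and C6-C3 is a new bond. O1 meets C4, the carbon with the formyl group, and O1-C4 is a new bond. Two bonds form, and neither molecule gives up an atom.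

What becomes of the bonds already there? C6-N8 drops to a single bond, and C3-C4 drops to a single bond. N8-O1 is drawn as a single bond on both sides of the arrow. The formal charges on N8 and O1 are absent from the drawn product.

What is new in the product? It holds a saturated five-membered ring of N8, C6, C3, C4 and O1. C3 and C4 are now stereocentres, each drawn with a defined configuration. The allyl group on N8 and the formyl group on C4 stand unchanged as drawn.

What shape does the saddle point have? There the reacting atoms form a ring of five atoms, and the transition state is endo, with the formyl group s-cis to the C3-C4 double bond.

Electronic energies in the gas phase, barriers from the separated molecules; both levels on geometries from B3LYP-D3(BJ)/def2-SVP. From B3LYP/def2-SVP to B3LYP-D3(BJ)/def2-SVP this step's barrier goes from 10.1 kcal/mol to 2.1 kcal/mol: by -8.0 kcal/mol. The 299 steps of its class computed alike show -8.6 kcal/mol in the median for that change, eight of ten between -10.1 kcal/mol and -7.3 kcal/mol: this step lies inside that span. A next step of this class computed alike: its barrier at B3LYP/def2-SVP plus the class's median, give or take 1.5 kcal/mol, is what to expect at B3LYP-D3(BJ)/def2-SVP: it held in eight of ten or more of these steps. Tried on this step: 1.5 kcal/mol expected, 2.1 kcal/mol found at B3LYP-D3(BJ)/def2-SVP: off by 0.6 kcal/mol, inside the allowance. With the geometries unchanged, a better level, ωB97M-V/def2-TZVP, gives this step a barrier of 9.5 kcal/mol.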